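Which bonds have to be made and broken in `C[C:3](=O)[O:4]/[C:9](C)=[CH:2]\[C:5](C)=[N:8]\CC#N>>C[C:3](=O)[N:8](CC#N)/[C:5](C)=[CH:2]\[C:9](C)=[O:4]`, and how high is the barrier of that step?

The step drawn here, read from left to right, is a 1,5-shift of an acyl group from oxygen to nitrogen.

N8-C3 has to form and O4-C3 has to break. Look at the reactant, an enol acetate whose chain ends in an imine. C3 is the carbonyl carbon of the acetyl group: it carries a methyl group and a doubly bonded oxygen, and a single bond joins it to O4. O4 stands on C9, which bears a methyl group and is doubly bonded to C2. C2 carries one hydrogen and is singly bonded to C5. C5 bears a methyl group and is doubly bonded to N8, and N8 carries the cyanomethyl group. In the product, N8 is an amide nitrogen with three carbon neighbours: C3, C5 and the methylene carbon of the cyanomethyl group. The chain is redrawn as well: C5-C2 rises to a double bond, C9-O4 rises to a double bond, N8-C5 drops to a single bond and C2-C9 drops to a single bond. O4 is now the oxygen of a methyl ketone, attached through C9 to C2 of the enamide.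

The structures are the gas-phase ones throughout, and a solvent model is laid on them in single-point calculations; as its zero a barrier has the reactant at its lowest located minimum; every barrier here is an electronic energy at B3LYP-D3(BJ)/def2-SVP. From the gas phase to a conductor-like polarizable continuum model of toluene this step's barrier goes from 5.8 kcal/mol to 5.1 kcal/mol, a shift of -0.7 kcal/mol with the change of medium. In the class as counted, 155 steps, the same change of medium shifts the barrier by -0.9 kcal/mol in the median, and by -1.5 kcal/mol to -0.2 kcal/mol in eight of ten; this step, itself counted, lies within that span. As for a further step of this class, take 0.9 kcal/mol off its barrier in the gas phase to estimate the one in the conductor-like model of toluene, the margin being 0.7 kcal/mol, the span's greatest distance from the median; no error of a continuum model is in that margin, only the spread of the shift; with 0.7 kcal/mol of margin on 0.9 kcal/mol, eight cases of ten share the sign of the shift, while its size runs from -1.5 kcal/mol to -0.2 kcal/mol. On the present step 5.8 kcal/mol less 0.9 kcal/mol comes out at 4.9 kcal/mol; the barrier computed in the conductor-like model of toluene is 5.1 kcal/mol, so that 0.2 kcal/mol lies between the two, inside the margin; without the 0.9 kcal/mol of the rule the gap is 0.7 kcal/mol.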